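`CC[CH:5]=[C:2]=O.CC[C:4](C)=[C:3]=O`

Which bonds have to be made and which broken between C5, C2, C4 and C3 in `CC[CH:5]=[C:2]=O.CC[C:4](C)=[C:3]=O>>CC[C@H:5]1[C:2](=O)[C@:4](C)(CC)[C:3]1=O`?

As drawn, from left to right, this step is a [2+2] cycloaddition of two ketenes to a cyclobutane-1,3-dione.

What are the two molecules on the left? Each is a ketene, a chain of two carbons and an oxygen joined by two double bonds. In the ketene labelled C5 and C2, C2 is the central carbon and C5 the end carbon. In the ketene labelled C4 and C3, C3 is the central carbon and C4 the end carbon. C5 bears a hydrogen and an ethyl group, C4 a methyl group and an ethyl group.

Which bonds are new on the product side? Two of them: C5-C3 forms and C2-C4 forms. Each joins the end carbon of one ketene to the central carbon of the other.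

What happens to the double bonds between those carbons? C5-C2 drops to a single bond, and C4-C3 drops to a single bond. Neither link is lost outright: each stays between the same two atoms in the product.

What is the right-hand side? It is one molecule, with a four-membered ring made up of carbon atoms alone. C2 and C3 are its carbonyl carbons and stand across the ring from each other, as do C5 and C4. The drawing gives C5 and C4 each a defined configuration.

A single level serves throughout, B3LYP-D3(BJ)/def2-SVP in the gas phase, for geometries and harmonic frequencies too; a reaction energy here is the product side's energy less the reactant side's, taken between the separate, relaxed molecules of the two sides; in this class two molecules become one. For this step the calculation gives a reaction energy of -32.5 kcal/mol in electronic energy and of -29.1 kcal/mol with zero-point energy: its correction is +3.4 kcal/mol. Joining two molecules into one turns part of their free motion into vibrations; each vibration holds zero-point energy even at absolute zero, and the product side carries more of that energy. Whatever the class, over 22,029 computed steps in which two molecules become one, the largest with 28 non-hydrogen atoms, the corrections have their median at +4.5 kcal/mol; +3.4 kcal/mol to +5.6 kcal/mol holds four in five; for a step whose class is not counted, that gives: electronic reaction energy plus 4.5 kcal/mol, margin 1.1 kcal/mol. That count is mostly of cycloadditions, though, and a whole class of any kind can lie outside its margin. The 52 steps counted for this class have their median correction at +3.4 kcal/mol, and four in five of the corrections lie between +3.2 kcal/mol and +3.7 kcal/mol; this step's own correction lies inside that range. The reaction energy with zero-point energy of a further step of this class is estimated by its electronic reaction energy plus 3.4 kcal/mol, the margin being 0.3 kcal/mol, as far as that range reaches from the median; a margin here is on the correction alone, not on the reaction energy's own accuracy. For this step the coarser estimate is -28.0 kcal/mol, the computed value -29.1 kcal/mol: 1.1 kcal/mol away, inside the coarser rule's margin of 1.1 kcal/mol. The class's rule on this step: -32.5 kcal/mol plus 3.4 kcal/mol gives -29.1 kcal/mol, which is the computed value to the tenth; the nearer estimate is the class's.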